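The bond to be broken in `C[C:1]1(C)[S:8][CH:4]=[CH:6][CH:5]=[C:9]1c1cccc(Cl)c1>>C[C:1](C)=[C:9](c1cccc(Cl)c1)/[CH:5]=[CH:6]\[CH:4]=[S:8]` is S8-C1, and the drawing joins no new pair of atoms. The step drawn here, read from left to right, is a six-electron ring opening of a 2H-thiopyran, in which the bond from sulfur to the saturated ring carbon breaks, to an open-chain thiocarbonyl compound with a cis middle double bond.

What is the reactant, atom by atom? The reactant `C[C:1]1(C)[S:8][CH:4]=[CH:6][CH:5]=[C:9]1c1cccc(Cl)c1` is a ring of six atoms, running S8, C1, C9, C5, C6, C4 and back to S8. S8 is its one heteroatom, bonded to C1 and C4. C1 carries two methyl groups. C9 carries a phenyl ring with a chlorine in the meta position. C5, C6 and C4 each carry one hydrogen. The two ring double bonds are C9-C5 and C6-C4.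

Which other bonds change in the same step as S8-C1? Read along the drawing, C9-C5 drops to a single bond and C6-C4 drops to a single bond. C1-C9 rises to a double bond, C5-C6 rises to a double bond, and S8-C4 rises to a double bond.

What is new in the product `C[C:1](C)=[C:9](/[CH:5]=[CH:6]\[CH:4]=[S:8])c1cccc(Cl)c1`? The ring is gone, and an open chain stands in its place. S8 is a terminal thiocarbonyl sulfur bonded to C4 alone, and C4 bears one hydrogen beside it. C1, with its two methyl groups, is now an alkene carbon, and C9 with its chlorophenyl group is the other end of that alkene. Across the double bond between C5 and C6, C9 and C4 stand cis.

The two barriers told here count from the reactant at its lowest located minimum; in this class one molecule passes through the saddle point; all at B3LYP-D3(BJ)/def2-SVP in the gas phase, the geometries and harmonic frequencies too. Zero-point energy is what a molecule's vibrations keep at absolute zero; a barrier takes in its change from starting point to saddle point. -1.2 kcal/mol: that is the correction of this step, whose barrier is 22.7 kcal/mol in electronic energy and 21.5 kcal/mol with zero-point energy. Counted over 53 of the class's steps, the correction has a median of -1.4 kcal/mol; the middle four fifths reach from -1.5 kcal/mol to -1.2 kcal/mol; the step told here lies at the upper end of that range. On a further step of the class take 1.4 kcal/mol off the electronic barrier and keep a margin of 0.2 kcal/mol: that held in at least four of five counted steps. For this step the median correction gives 21.3 kcal/mol, the computed barrier 21.5 kcal/mol: a gap of 0.2 kcal/mol, inside the margin. B3LYP-D3(BJ)/def2-SVP puts this step's electronic barrier too low: on the same geometries ωB97M-V/def2-TZVP gives 30.8 kcal/mol.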